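Let us write up the bonds to be made and broken in this reaction: `c1(C(=O)Nc2ccccc2)c2ccccc2n(C(/[CH:3]=[CH:5]/C(=O)O)=O)c1.[CH:6]1C[CH:7]=[CH:8][CH:9]=1>>c1cc(NC(c2c3ccccc3n(C(=O)[C@H:3]3[C@@H:5]([C@H:6]4C[C@@H:7]3[CH:8]=[CH:9]4)C(=O)O)c2)=O)ccc1`. C5-C6 and C3-C7 have to form, and no bond on the board is cut outright. C5-C3 turns into a single bond, C6-C9 and C8-C7 each drop to a single bond, and C9-C8 rises to a double bond. The drawing shows a Diels-Alder reaction.

Now we look at what sits on the reacting atoms. In the substrate, C3 carries the carbonyl group bound to the ring nitrogen, and C5 carries the carboxylic acid group. In the cyclopentadiene, C6 and C7 are both bonded to the ring's methylene carbon. The two ends of the substrate's double bond carry different groups. Does that show up in the new bonds? How long is each of them at the transition state? Geometries and energies were taken from OrbMol v2, which is a neural network potential. The potential was built to copy ωB97M-V with def2-TZVPD. Energies and geometries both include a correction from a small network taught on related steps at the potential's target DFT level.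

C5-C6 at the saddle point, 2.19 Å, is shorter than C3-C7, 2.23 Å. For comparison, we set beside these C5-C6 measuring 1.57 Å in the path's last minimum and C3-C7 measuring 1.57 Å at the product end of the path.

Lengths are one measure, and we want a second. GFN2-xTB gave both the charges and the Wiberg bond orders. How far have the new bonds formed in this one structure? We find a bond order of 0.32 for C5-C6 in the transition structure, beside a bond order of 0.31 for C3-C7. What about the bonds of the two reactants? The substrate's double bond has a bond order of 1.43 for C5-C3 at the saddle point. Around the cyclopentadiene we have a bond order of 1.44 for C6-C9, a bond order of 1.41 for C9-C8 and a bond order of 1.46 for C8-C7.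

Which of the two partners gives electrons? Here the cyclopentadiene has given up electron density at the saddle point, and the substrate has taken up electron density at the saddle point.

That leaves the energies: how high does the barrier lie, and where does the step finish? The measure is gas-phase electronic energy, from the separate molecules. The computation yields a 5.5 kcal/mol barrier. For the step as a whole, the computed figure is a reaction energy that comes to -33.6 kcal/mol, between the separated, relaxed molecules of the two sides. The path started from one starting conformer.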